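`[CH2:8]=[CH:3][CH:1]=[CH2:6].FC[CH:4]=[O:2]>>FC[C@@H:4]1[CH2:8][CH:3]=[CH:1][CH2:6][O:2]1`

`O=[N+]([O-])/[CH:6]=[CH:1]/[CH:3]=[CH2:8].FC[CH:4]=[O:2]>>O=[N+]([O-])[C@@H:6]1[CH:1]=[CH:3][CH2:8][C@H:4](CF)[O:2]1`

The pair shown is made of two reactions of a single class: each time, from left to right as drawn, a hetero-Diels-Alder reaction of a diene with a heterodienophile.

The nitro member has a nitro group on C6 where the hydrogen member has a hydrogen atom. On the left-hand side of each reaction stand two molecules. One is an open chain of the carbons C8, C3, C1 and C6, drawn with double bonds at C8-C3 and C1-C6: butadiene in the hydrogen member, nitrobutadiene in the nitro member. The other, the same in both members, is fluoroacetaldehyde, with a double bond at C4-O2 and a fluoromethyl group on C4. On the right-hand side of each reaction stands one molecule, with a six-membered ring of the atoms C4, C8, C3, C1, C6 and O2. In both members, C8-C4 and C6-O2 are new bonds, present on the right-hand side and absent on the left. The double bonds drawn at C8-C3, C1-C6 and C4-O2 are gone: each drops to a single bond. C3-C1 rises to a double bond. The nitro group is bonded to C6 on both sides, and C6 is itself an atom whose bonds change: a chain end double-bonded to C1 on the left-hand side, a ring atom bonded to C1 and O2 on the right.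

The reaction energies compared are electronic ones, for the gas phase; the four numbers rest on the structures optimised at B3LYP-D3(BJ)/def2-SVP; one definition serves both members: right-hand side less left-hand side, taken between the separate, relaxed molecules of the two sides; a difference of 1.0 kcal/mol or less is too close to call; above that, the lower reaction energy is the more negative or less positive one.

For the reaction energy at B3LYP/def2-SVP the calculation returns -24.7 kcal/mol for the hydrogen member and -24.9 kcal/mol for the nitro member; neither is named as the lower, since 0.2 kcal/mol is too close to call.

Taken at B3LYP-D3(BJ)/def2-SVP, the reaction energy is -30.0 kcal/mol in the hydrogen member's case and -32.2 kcal/mol in the nitro member's: a difference of 2.2 kcal/mol, and the nitro member lies lower.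

The nitro member's reaction energy less the hydrogen member's equals the energy of an exchange on paper, in which the nitro member's reaction runs forwards and the hydrogen member's backwards.

Putting B3LYP-D3(BJ)/def2-SVP in place of B3LYP/def2-SVP shifts the hydrogen member's reaction energy by -5.3 kcal/mol and the nitro member's by -7.3 kcal/mol; the difference reads -0.2 kcal/mol at B3LYP/def2-SVP and -2.2 kcal/mol at B3LYP-D3(BJ)/def2-SVP and so changes by 2.0 kcal/mol.

Within the class (1,499 counted pairs from 1,358 reactions), by size, reaction energies shift by 6.8 kcal/mol in the median and differences change by 0.4 kcal/mol; eight in ten differences change by no more than 1.3 kcal/mol; for the 1,148 pairs that can be ranked at B3LYP/def2-SVP, the ranking at B3LYP-D3(BJ)/def2-SVP is the same in 1,013, reversed in 6 and too close to call in 129; the pairs counted for the class include this pair.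

For one more pair from the class, take the difference at B3LYP-D3(BJ)/def2-SVP to be its value at B3LYP/def2-SVP: within 1.3 kcal/mol of that value eight times out of ten; of the 1,148 ranked pairs the ranking survives in 1,013; one reaction energy alone shifts by 6.8 kcal/mol in the median, at least double the 0.4 kcal/mol of a difference; what is measured is the change of level, not the error of either level.

Held against that rule, this pair's difference changes by 2.0 kcal/mol, outside the rule's 1.3 kcal/mol; and a ranking is possible at B3LYP-D3(BJ)/def2-SVP (the nitro member lower) but not at B3LYP/def2-SVP.

How often such an estimate holds was counted on some computed cases of the class; for further cases it may hold less often.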